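A single fluorine atom is the only substituent in `F[C:3]1=[CH:9][CH2:4][CH2:5][CH:10]=[CH:12]1.[CH2:6]=[CH2:8]>>F[c:3]1[cH:9][cH:4][cH:5][cH:10][cH:12]1.[CH3:6][CH3:8]`: it sits on C3 of the six-membered ring, and the reacting ring carbons C4 and C5 bear hydrogen alone. C3 is bonded to C9 and C9 to C4, which puts one ring atom between C3 and C4; from C3 to C5 the ring runs through C12 and C10. As drawn, from left to right, this step is a transfer of two hydrogens from a dihydroarene to an alkene, drawn as one step. The ring molecule, `F[C:3]1=[CH:9][CH2:4][CH2:5][CH:10]=[CH:12]1`, has two carbon-carbon double bonds, C3-C9 and C10-C12, joined through the single bond C12-C3 into a conjugated diene. C4 and C5 are its two saturated ring carbons; they are bonded to each other, and each carries two hydrogens, of which H4 on C4 and H5 on C5 are the ones that react. The other molecule, `[CH2:6]=[CH2:8]`, is ethene, whose carbons C6 and C8 carry two hydrogens each and no substituent. Two bonds break, H4-C4 and C5-H5, and two form, H4-C6 and H5-C8. C6-C8 drops to a single bond. In the ring, C4-C5, C4-C9, C5-C10 and C12-C3 gain double-bond character, and C3-C9 and C10-C12 give up double-bond character. The products are fluorobenzene, `F[c:3]1[cH:9][cH:4][cH:5][cH:10][cH:12]1`, whose new benzene ring keeps the fluorine on C3 and has one hydrogen on each of C4 and C5, and ethane, `[CH3:6][CH3:8]`, in which C6 and C8 each bear three hydrogens. Both barriers are electronic energies in the gas phase, counted from the separated molecules, on geometries from B3LYP-D3(BJ)/def2-SVP. This step's barrier reads 23.1 kcal/mol at B3LYP-D3(BJ)/def2-SVP and 27.2 kcal/mol at B3LYP-D3(BJ)/def2-TZVP, a move by +4.1 kcal/mol. Of its class 32 steps are computed alike: for them that move has a median of +4.1 kcal/mol, and eight of ten lie between +3.4 kcal/mol and +4.9 kcal/mol: this step lies inside that span. In eight of ten or more of these steps the class's median, added to the barrier at B3LYP-D3(BJ)/def2-SVP, gave the barrier at B3LYP-D3(BJ)/def2-TZVP to within 0.8 kcal/mol: on a next step of the class computed alike allow for that much. On this step itself 23.1 kcal/mol with the median added gives 27.2 kcal/mol, 0.0 kcal/mol from the 27.2 kcal/mol at B3LYP-D3(BJ)/def2-TZVP: within that allowance; with nothing added the two barriers lie 4.1 kcal/mol apart; this step is itself among the 32 steps counted. B3LYP-D3(BJ)/def2-TZVP puts this step's barrier too low: on the same geometries ωB97M-V/def2-TZVP gives 34.3 kcal/mol.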